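In `O=C(C(F)(F)F)[CH:8]=[CH2:10].FC(F)(F)[C:1](=[O:2])[O:7][OH:9]>>O=C(C(F)(F)F)[C@H:8]1[CH2:10][O:9]1.FC(F)(F)[C:1]([OH:2])=[O:7]`, the bonds to be made are C10-O9, C8-O9 and H9-O2, and the bonds to be broken are O9-H9 and O9-O7.

The step drawn here, read from left to right, is an epoxidation of an alkene by a peracid (the Prilezhaev reaction).

The alkene partner is `[CH2:10]=[CH:8]C(=O)C(F)(F)F`, a vinyl ketone. Its carbon-carbon double bond runs between C8 and C10. C10 is a methylene end, carrying two hydrogens and no other group. C8 carries one hydrogen and the carbonyl carbon of the ketone, and that carbonyl carbon bears a trifluoromethyl group. On this side, then, one reacting atom has only hydrogens on it, while the other has an acyl group on it, with the three fluorines on the carbon one bond beyond the carbonyl carbon.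

The oxidant is `[O:2]=[C:1]([O:7][OH:9])C(F)(F)F`, trifluoroperoxyacetic acid. Its chain starts at C1, which bears a trifluoromethyl group and the doubly bonded O2, and runs through O7 to O9, and O9 carries H9. Every atom of that chain reacts, and the trifluoromethyl group stands directly on C1.

O9 is the atom that crosses from one molecule to the other. It parts from O7, gives up H9, and becomes bonded to both C8 and C10. The product `O=C([C@H:8]1[CH2:10][O:9]1)C(F)(F)F` is an epoxide with a three-membered ring of C8, C10 and O9, and the trifluoroacetyl group stays on C8. C10-C8 drops to a single bond. H9 goes to O2, the former carbonyl oxygen of the peracid. C1-O2 drops to a single bond, and O7-C1 rises to a double bond. The second product, `[O:7]=[C:1]([OH:2])C(F)(F)F`, is trifluoroacetic acid, in which O2 carries the former H9 and O7 is the doubly bonded oxygen. The ketone's carbon-oxygen double bond and the carbon-fluorine bonds stand outside the list of bonds that change. All of these changes belong to the same step as drawn, and the path runs from the complex of the two partners to the two products.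

A bond's progress is the share made of its change in Wiberg bond order from end to end of the path; the energies, electronic, in the gas phase, at B3LYP-D3(BJ)/def2-SVP, count from the complex of the two partners.

22.6 kcal/mol up to the saddle point, -52.1 kcal/mol from end to end of the path.

The saddle point in numbers: C10-O9 1.86 Å (bond order 0.43), C8-O9 2.23 Å (bond order 0.25), H9-O2 1.71 Å (bond order 0.12), O9-H9 1.01 Å (bond order 0.73) and O9-O7 1.79 Å (bond order 0.54).

At the saddle point the several forming and breaking bonds have come 27% of their way on the mean; its class, 120 steps computed alike, has a median of 28%, with eight of ten from 23% to 32%: this step lies inside that span.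

Up to a reaction energy of -52.6 kcal/mol, their median, these steps make up the more downhill half, with saddle points at a median of 27%; the other half at 29%: in this class the bonds have come less far at the saddle points of the more downhill steps; this step is of the less downhill half.

Three classes computed alike, in the order of their median reaction energies, each with that median and with the median of how far the bonds have come at its saddle points: this step's class, 120 steps: -52.6 kcal/mol, 28%; a transfer of two hydrogens from formic acid to a carbonyl group, drawn as one step, 66 steps: -17.7 kcal/mol, 42%; a loss of carbon monoxide from a furan-2,3-dione to an alpha-oxoketene, 158 steps: +18.8 kcal/mol, 69%.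

On a next step of this step's class allow for 5 points to either side of the class's median: eight of ten or more of its steps lie within that; less far the more downhill that next step is.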